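In `C/[N+:9]([CH2-:7])=[CH:4]\C#N.CO[CH:5]=[CH2:6]>>CO[C@H:5]1[C@H:4](C#N)[N:9](C)[CH2:7][CH2:6]1`, two bonds have to be made, C4-C5 and C7-C6. As drawn, from left to right, this step is a 1,3-dipolar cycloaddition of an azomethine ylide to an alkene.

The ylide is `[CH2-:7]/[N+:9](C)=[CH:4]/C#N`, a chain of three heavy atoms with N9 in the middle. N9 carries the formal positive charge and a methyl group. On one side it holds C7, a methylene end with the formal negative charge, by a single bond; on the other side it holds C4 by a double bond. C4 bears one hydrogen and the cyano group. The alkene is `[CH2:6]=[CH:5]OC`, a methyl vinyl ether. C5 bears one hydrogen and the methoxy group, and C6 is the methylene end. In the new bonds, C4 meets the methoxy-bearing carbon C5, and C7 meets C6. No atom leaves in this step. C5-C6 drops to a single bond. The double bond between N9 and C4 becomes a single bond too, and N9 ends up as a neutral amine nitrogen, with neither formal charge left in the molecule. The product is `CO[C@@H:5]1[CH2:6][CH2:7][N:9](C)[C@H:4]1C#N`, a five-membered ring made up of N9, C4, C5, C6 and C7. C4 and C5 are neighbouring stereocentres in that ring, each drawn with a defined configuration.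

By reaction energy is meant the difference between the separate, relaxed molecules of the two sides; the energies are electronic, in the gas phase; only the level of the energy changes: the geometries are those of B3LYP-D3(BJ)/def2-SVP. At B3LYP/def2-SVP this step's reaction energy is -46.7 kcal/mol; at B3LYP-D3(BJ)/def2-SVP it is -53.0 kcal/mol: the reaction energy shifts by -6.3 kcal/mol. Within the class, over 449 counted steps, the same change of level shifts the reaction energy by -8.0 kcal/mol in the median, by -9.3 kcal/mol to -6.5 kcal/mol in eight of ten; this step, one of those counted, lies over that span. For a further step in this class, take 8.0 kcal/mol off its reaction energy at B3LYP/def2-SVP to estimate the one at B3LYP-D3(BJ)/def2-SVP, give or take 1.5 kcal/mol, that span's farthest reach from its median; it is the shift's spread that the margin measures: how near either level comes to the true value is another matter. For this step the rule yields -46.7 kcal/mol less 8.0 kcal/mol, that is -54.7 kcal/mol; at B3LYP-D3(BJ)/def2-SVP the calculation gives -53.0 kcal/mol; 1.7 kcal/mol apart, outside the margin. This step's reaction energy is better taken from ωB97M-V/def2-TZVP, which on the same geometries gives -61.1 kcal/mol.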